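`CN(C)C(=O)C[C:3]1([F:4])[N:6]=[N:9]1>>CN(C)C(=O)C[C:3][F:4].[N:6]#[N:9]` and `COC(C[C:3]1([F:4])[N:6]=[N:9]1)OC>>COC(C[C:3][F:4])OC.[N:6]#[N:9]`.

The pair shown is made of two reactions of a single class: from left to right as drawn, a loss of dinitrogen from a diazirine to a carbene each time.

Both reactions share one reacting unit: a three-membered ring of C3, N6 and N9, with a double bond between N6 and N9, and with F4 and a methylene carbon as the two substituents on C3. The left-hand side of each reaction is this single ring compound. The right-hand side holds two separate molecules: the carbene, in which C3 keeps only its bonds to F4 and to the methylene carbon, and dinitrogen, made of N6 and N9. The bonds C3-N6 and C3-N9 are gone on the right-hand side, and the ring with them. No pair of atoms unbonded on the left-hand side is bonded on the right-hand side; the bond N6-N9, drawn double on the left, is drawn triple on the right. The one changed group hangs on the methylene carbon. In the dimethylcarbamoyl member it is a carbonyl carbon carrying a dimethylamino nitrogen; in the dimethoxymethyl member it is a carbon carrying one hydrogen and two methoxy groups. On both sides of both reactions, that methylene carbon alone separates the group from C3.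

Neither the kind of energy nor the medium changes: each number is an electronic reaction energy in the gas phase; lower means more negative or less positive, and a lower member is named only where the two differ by more than 1.0 kcal/mol; the same structures, those optimised at B3LYP-D3(BJ)/def2-SVP, are used at both levels; a reaction energy is, for both members, the difference between the separate, relaxed molecules of the two sides, left-hand side subtracted from right-hand side. At B3LYP-D3(BJ)/def2-SVP the reaction energy of the dimethylcarbamoyl member is 13.1 kcal/mol and that of the dimethoxymethyl member 14.9 kcal/mol: a difference of 1.8 kcal/mol, and the dimethylcarbamoyl member lies lower. At B3LYP-D3(BJ)/def2-TZVP, 6.2 kcal/mol is computed as the reaction energy of the dimethylcarbamoyl member, 7.6 kcal/mol as that of the dimethoxymethyl member, so that the dimethylcarbamoyl member lies 1.4 kcal/mol lower. Run the dimethoxymethyl member's reaction forwards and the dimethylcarbamoyl member's backwards, on paper: the energy of that exchange is the dimethoxymethyl member's reaction energy less the dimethylcarbamoyl member's. The step from B3LYP-D3(BJ)/def2-SVP to B3LYP-D3(BJ)/def2-TZVP changes the reaction energy of the dimethylcarbamoyl member by -6.9 kcal/mol and that of the dimethoxymethyl member by -7.3 kcal/mol; the difference reads +1.8 kcal/mol at B3LYP-D3(BJ)/def2-SVP and +1.4 kcal/mol at B3LYP-D3(BJ)/def2-TZVP and so changes by 0.4 kcal/mol. Within the class (102 counted pairs from 78 reactions), 0.4 kcal/mol is the median size of a difference's change, 7.7 kcal/mol that of a reaction energy's shift; in eight pairs out of ten the change is 0.8 kcal/mol or less; of 64 pairs with a lower member at B3LYP-D3(BJ)/def2-SVP, that member is still the lower at B3LYP-D3(BJ)/def2-TZVP in 55, the other one in none, and the call is too close in 9; this pair was itself counted. In the case of one more pair from this class, take the difference at B3LYP-D3(BJ)/def2-TZVP to be its value at B3LYP-D3(BJ)/def2-SVP: within 0.8 kcal/mol of that value eight times out of ten; of the 64 ranked pairs the ranking survives in 55; one reaction energy alone shifts by 7.7 kcal/mol in the median, at least double the 0.4 kcal/mol of a difference; the accuracy of either level is not what these counts test. For this pair the rule is off by 0.4 kcal/mol, a miss within the 0.8 kcal/mol that covers eight pairs in ten; and the dimethylcarbamoyl member keeps the lower reaction energy from B3LYP-D3(BJ)/def2-SVP to B3LYP-D3(BJ)/def2-TZVP.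

How often such an estimate holds was counted on some computed cases of the class; for further cases it may hold less often.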